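The ethoxy member: `CCOC[C:3](COCC)=[O+:7][O-:8].[OH2:5]>>CCOC[C:3](COCC)([O:7][OH:8])[OH:5]`. The hydrogen member: `C[C:3](C)=[O+:7][O-:8].[OH2:5]>>C[C:3](C)([O:7][OH:8])[OH:5]`.

The two reactions shown share their class: either one, taken from left to right as drawn, is an addition of the O-H bond of a single water or alcohol molecule across a carbonyl oxide, computed in the gas phase.

In both reactions the reacting atoms are the same five: C3, O7 and O8 of the carbonyl oxide, and O5 and H5 of the water. On the left-hand side stand two molecules: the carbonyl oxide, with a double bond from C3 to O7, a positive charge on O7 and a negative charge on O8, and one water molecule. On the right-hand side stands one neutral molecule, in which C3 carries a hydroxyl group through O5 and a chain of O7 and O8 that ends in H5. Two bonds are new there, C3-O5 and O8-H5. The O5-H5 bond is lost, and C3-O7 drops to a single bond.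

The change from one member to the other lies in the two carbons bonded to C3. In the hydrogen member these are methyl groups. In the ethoxy member each of them has one hydrogen replaced by an ethoxy group, which makes two ethoxy groups per molecule. Each group sits on a carbon next to C3, and its oxygen stands two bonds from C3, on the left-hand and the right-hand side alike.

The same structures, those optimised at B3LYP-D3(BJ)/def2-SVP, are used at both levels; right-hand side less left-hand side, taken between the separate, relaxed molecules of the two sides: that is either member's reaction energy; two reaction energies within 1.0 kcal/mol of each other are too close to call; otherwise the more negative one is named as the lower; neither the kind of energy nor the medium changes: each number is an electronic reaction energy in the gas phase.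

Taken at M06-2X/def2-TZVP, the reaction energy is -48.1 kcal/mol in the ethoxy member's case and -44.0 kcal/mol in the hydrogen member's, so that the ethoxy member lies 4.1 kcal/mol lower.

At ωB97M-V/def2-TZVP the ethoxy member shows a reaction energy of -46.7 kcal/mol, the hydrogen member one of -42.4 kcal/mol; the ethoxy member's reaction energy is the lower of the two, by 4.3 kcal/mol.

The difference, the hydrogen member's reaction energy less the ethoxy member's, is what a formal exchange would cost or give: the hydrogen member's reaction forwards together with the ethoxy member's backwards.

The shifts from M06-2X/def2-TZVP to ωB97M-V/def2-TZVP are +1.4 kcal/mol (the ethoxy member) and +1.6 kcal/mol (the hydrogen member); the difference between the two changes by 0.2 kcal/mol, from +4.1 kcal/mol to +4.3 kcal/mol.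

In this class, where 132 pairs of 95 reactions are counted, this change of level shifts a reaction energy by 1.6 kcal/mol and the difference within a pair by 0.2 kcal/mol, median sizes; in eight pairs out of ten the difference changes by at most 0.5 kcal/mol; a lower member is named at M06-2X/def2-TZVP in 91 pairs; at ωB97M-V/def2-TZVP that member stays lower in 88, gives way in none, and the call is too close in 3; this pair is part of that count.

For one more pair from the class, carry the difference at M06-2X/def2-TZVP over unchanged; eight times out of ten the difference at ωB97M-V/def2-TZVP lies within 0.5 kcal/mol of that; in 88 of the 91 ranked pairs the lower member stays the same; for a single reaction energy the median shift is 1.6 kcal/mol, two times the difference's 0.2 kcal/mol or more; agreement between the two settings is counted; the accuracy of either level is a separate matter.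

Carried over unchanged, this pair's difference would be off by 0.2 kcal/mol, within the 0.5 kcal/mol allowed; the ethoxy member stays the lower member, at M06-2X/def2-TZVP and at ωB97M-V/def2-TZVP.

How often such an estimate holds was counted on some computed cases of the class; for further cases it may hold less often.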